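The bonds to make and break in `C[C:3]#[N+:9][N-:6][C:5](c1cccc(Cl)c1)=[CH2:2]>>C[C:3]1=[N:9][N:6]=[C:5](c2cccc(Cl)c2)[CH2:2]1` come down to this: the open chain closes when C3-C2 forms, and no bond is lost outright. The reactant is neutral overall and carries two formal charges side by side, plus on N9 and minus on N6. The chain runs from C3 through N9 and N6 to C5 and on to C2, and its two ends are the atoms that meet. At one end, C3 holds a methyl group and a triple bond to N9. At the other end, C2 is a bare methylene carbon, double-bonded to C5. C5 bears a phenyl ring with a chlorine meta to the point of attachment, and it is joined to N6 by a single bond. In the same step C3-N9 goes from a triple to a double bond, C5-C2 drops to a single bond, and N6-C5 rises to a double bond. The product is an uncharged ring of five atoms with its two nitrogens adjacent. C2 is now a saturated ring carbon with two hydrogens, and C3 and C5 each hold a double bond to nitrogen. For this reaction's class there is a card (the numbers of one class's reactions, counted together), made from 36 reactions that we computed ourselves; as drawn, each is a 1,5-electrocyclisation of an N-vinyl nitrile imine; they all start from an N-vinyl nitrile imine with methyl on the nitrile carbon and a group on the vinyl carbon that bears nitrogen. The setting: electronic energy, ωB97M-V/def2-TZVP//B3LYP-D3(BJ)/def2-SVP, the gas phase; a barrier is measured from the minimum at the reactant end of the path. From 12.4 kcal/mol to 15.4 kcal/mol run the middle eight tenths of the card's barriers; the median of all is 14.4 kcal/mol. The card's test on itself: each member is left out in turn and given the median of the others; the mean absolute error is 0.9 kcal/mol, and 86% of the estimates lie within two kcal/mol. For this reaction, left out of the count, the card says 14.4 kcal/mol. 14.3 kcal/mol is the barrier from this reaction's own calculation. Among the card's barriers this one lies inside the span that holds eight of ten. By 0.1 kcal/mol the estimate is too high: a miss smaller than the card's mean error, 0.9 kcal/mol. At the saddle point, C3-C2 measures 2.40 Å to 2.48 Å in eight of ten of the card's reactions, 2.42 Å by the card's estimate and 2.41 Å in the calculation.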